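How high is the barrier for this step? Before we reach any figure, look at the drawing with me: `[RhH:4]<-1(<-[C-]#[O+])(<-[C-]#[O+])(<-[P](c2ccccc2)(C)C)<-[CH2:1]=[CH:3]1CO/N=C(/C(NC1=NOC(C)(C)C1)=O)C#N>>[Rh:4](<-[C-]#[O+])(<-[C-]#[O+])(<-[P](C)(C)c1ccccc1)[C@@H:3](CO/N=C(\C#N)C(NC1=NOC(C)(C1)C)=O)[CH3:1]`

Here a rhodium centre carries a hydride and a side-on alkene. What happens here is an insertion of an alkene into a rhodium-hydrogen bond that gives the branched alkyl. Everything below comes from one calculated path. The source of both energies and geometries is OrbMol v2, a neural network potential.

Read the metal first. At the start Rh4 carries dimethylphenylphosphine and two carbon monoxide ligands. Beside those ligands sit H4 and the alkene, whose carbons are C1 and C3. C1 is the end carbon, a methylene group, and C3 carries the tail. That tail runs through a methylene group to the oxygen of an oxime ether. The oxime carbon bears a cyano group and an amide, and the amide nitrogen sits on a ring holding an oxygen bonded to a nitrogen, with methyl groups on the ring carbon next to that oxygen. The tail stays out of the bond changes drawn here. In the drawing C1-H4 forms while Rh4-H4 and Rh4-C1 break.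

The drawing leaves the geometry open. Is the alkene poised for the hydrogen at the outset? The alkene starts turned across the bond from Rh4 to H4 and must line up on the way. How far has H4 left the metal at the top of the barrier? Rh4-H4 is 1.57 Å in the starting form and 1.63 Å at the top of the barrier. How far is it from C1 by then? C1-H4 moves from 1.62 Å at the top of the barrier to 1.09 Å in the final form. Does the metal keep both alkene carbons at that point? Rh4-C1 is 2.27 Å at the top of the barrier, and Rh4-C3 measures 2.15 Å at the top of the barrier. What happens to the carbon-carbon bond along the way? C3-C1 is 1.40 Å in the starting form, 1.42 Å at the top of the barrier and 1.53 Å in the final form. What angles frame the moving hydrogen? The angle C3-Rh4-H4 is 79° at the top of the barrier, and the angle Rh4-H4-C1 measures 89° at the top of the barrier. After the step, C1 is a methyl group on C3, and C3 stays on Rh4 with its tail.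

Now for the energies. OrbMol v2 aims to copy ωB97M-V/def2-TZVPD; a small network trained at that level on like steps corrected its electronic energies. Electronic energies include no zero-point energy, and a hydrogen moves in this step. Gas-phase electronic energy is meant, measured from the starting form. To answer your question, the step climbs an activation barrier of 13.0 kcal/mol. The barrier belongs to a single initial conformer. Forms with the ligands rearranged were not computed. Counted from the start, the final form is 9.9 kcal/mol lower.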